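`ON=C1C[O:2][CH2:3]1`

H3a-H3b has to be made, and C3-H3a and C3-H3b have to be broken, in the step `ON=C1C[O:2][CH2:3]1>>[H][H].O/N=C1/C[O+:2]=[C-:3]1`. The class of this step gathers steps that start from one molecule, drawn from two public data sets and recomputed at one level, in each of which, as here, a hydrogen-hydrogen bond forms, two carbon-hydrogen bonds break and a carbon-oxygen single bond becomes a double bond. For the class it counts which bonds change and which of them share an atom, nothing else in the molecule; no member has more than 8 non-hydrogen atoms. The reactant is a single uncharged molecule built on a four-membered ring of O2 and three carbon atoms. O2 is bonded to C3 and to a methylene carbon, and each of these two carbons is bonded in turn to the remaining ring carbon. That remaining carbon carries a double bond to an exocyclic nitrogen, and the nitrogen bears a hydroxyl group. H3a and H3b both stand on C3, which makes it a methylene carbon as well, and the new H3a-H3b bond joins them as a dihydrogen molecule. In the other product, O2-C3 rises to a double bond. O2 now bears a formal positive charge, and C3 bears a formal negative charge and no hydrogen. At the saddle point, three of the four named atoms form a ring, and the other labelled atom lies outside it. The two barriers are taken from the minimum at the reactant end of the path; one level serves throughout, B3LYP-D3(BJ)/def2-SVP in the gas phase, for geometries and harmonic frequencies too; in this class one molecule passes through the saddle point. The zero-point energy is the vibrational energy left at absolute zero; the saddle point's share less the starting point's is added to the electronic barrier. The electronic barrier of this step, 87.2 kcal/mol, becomes 80.7 kcal/mol with zero-point energy: the correction amounts to -6.5 kcal/mol. The class is counted over 64 steps: their median correction is -6.6 kcal/mol, and four in five of them fall between -7.0 kcal/mol and -6.3 kcal/mol; the step told here lies inside that range. With only the electronic barrier of a further step in hand: take off 6.6 kcal/mol, keep 0.4 kcal/mol as margin; at least four of five counted steps lay inside. For this step the median correction gives 80.6 kcal/mol, the computed barrier 80.7 kcal/mol: a gap of 0.1 kcal/mol, inside the margin.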